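`C#[C:6][C:3](=O)[NH:8][C:9](=O)O`

Both reactions share one skeleton and one set of changing bonds. In each reactant an ethynyl carbon, C6, is bonded to the carbonyl carbon C3; C3 is bonded to the nitrogen N8, and N8 to a second carbonyl carbon, C9. Between reactant and products C9-C6 forms, while C3-C6 breaks and N8-C9 breaks. The fragment made of C3, its oxygen and N8 appears on the product side as `[NH:8]=[C:3]=O`, and the ethynyl group is found on C9. At each saddle point the reacting atoms C6, C3, N8 and C9 form a ring of four atoms.

The one change is the group on C9. The hydroxy member is `C#CC(=O)NC(=O)O` and reacts as `C#[C:6][C:3](=O)[NH:8][C:9](=O)O>>C#[C:6][C:9](=O)O.O=[C:3]=[NH:8]`. The methyl member is `C#CC(=O)NC(C)=O` and reacts as `C#[C:6][C:3](=O)[NH:8][C:9](C)=O>>C#[C:6][C:9](C)=O.O=[C:3]=[NH:8]`. The varied group thus sits directly on a reacting atom, the one that gains the bond to C6 and gives up the bond to N8. What does this exchange do to the barrier? Which of the three bonds at the saddle point responds to it, and in which direction?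

A convention for the energies comes in here: unless something else is named, an energy here is an electronic energy at B3LYP-D3/TZVP in the gas phase, and a barrier is counted from the reactant as the data set optimised it on its own. The energies are the RGD1 data set's own, at B3LYP-D3/TZVP; the set assigned each saddle point to its reaction with a trained classifier and reports no path followed from any of them at a DFT level; bond orders and charges are ours, at B3LYP-D3(BJ)/def2-SVP on the data set's geometries. For the barrier, the computed result is that going from the methyl member to the hydroxy member raises the barrier in electronic energy at B3LYP-D3/TZVP in the gas phase (above the reactant as the data set optimised it on its own) by 7.5 kcal/mol, from 68.7 kcal/mol to 76.2 kcal/mol.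

The two bonds at C9 are the ones to ask about next. For the breaking bond to nitrogen, the optimised saddle points show that N8-C9 at the transition state of the methyl member, 2.04 Å, is longer than that bond at the transition state of the hydroxy member, 1.66 Å. For the bond to the ethynyl carbon, C9-C6 at the transition state of the hydroxy member, 1.66 Å, is shorter than that bond at the transition state of the methyl member, 1.73 Å. The remaining bond lies one atom away from the varied group, and there C3-C6 at the transition state of the methyl member, 1.75 Å, is shorter than that bond at the transition state of the hydroxy member, 1.98 Å.

Lengths alone do not tell how much of its change each bond has made, and for that a measure is needed: by bond order is meant the Wiberg bond order in the IAO basis, at B3LYP-D3(BJ)/def2-SVP on the data set's geometries. In the hydroxy member, C9-C6 and C3-C6 are about equally far along at the transition state of the hydroxy member, and at the transition state of the hydroxy member, N8-C9 is less advanced than C9-C6. In the methyl member the breaking bonds compare as follows: at the transition state of the methyl member, N8-C9 is further along than C3-C6. On the overall measures, the two members are about the same in the mean share of their change in bond order that the three forming and breaking bonds have made and the synchronicity, all at the transition state.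

For the product side, the calculation finds that the reaction energy in electronic energy at B3LYP-D3/TZVP in the gas phase (between the molecules of the two sides, each as the data set optimised it on its own) for the methyl member, 19.0 kcal/mol, is higher than that for the hydroxy member, 14.8 kcal/mol.

How does the C9-C6 distance at the transition state go with the barrier in this pair? In this pair the lower barrier in electronic energy at B3LYP-D3/TZVP in the gas phase goes with the longer C9-C6 distance at the transition state.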